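`C[C:2]([CH:8]=[CH2:9])=[CH2:7].O=C1C=C(Cl)C(=O)[CH:3]=[CH:5]1`

Across the methyl, bromo, chloro and fluoro members of one cycloaddition, how high is the barrier, and which other quantity changes from member to member along with it?

The ring in which the bonds change holds six atoms: C7, C2, C8 and C9 from the diene, C5 and C3 from the dione. Drawn for the methyl member, the reaction is `C[C:2]([CH:8]=[CH2:9])=[CH2:7].O=C1C=C(Cl)C(=O)[CH:3]=[CH:5]1>>C[C:2]1=[CH:8][CH2:9][C@@H:5]2C(=O)C=C(Cl)C(=O)[C@@H:3]2[CH2:7]1`. Two bonds form, C9-C5 and C7-C3, and they close the new ring. C8-C2 rises to a double bond. C9-C8 drops to a single bond, C2-C7 drops to a single bond, and C5-C3 drops to a single bond. No bond breaks outright.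

The dione `O=C1[CH:5]=[CH:3]C(=O)C(Cl)=C1` is one and the same molecule in all four members. Its reacting carbons, C3 and C5, each carry a hydrogen, and the chlorine stands on the other carbon-carbon double bond of that ring.

What differs is the group on C2, and the four dienes are `[CH2:9]=[CH:8][C:2](=[CH2:7])C`, `[CH2:9]=[CH:8][C:2](=[CH2:7])Br`, `[CH2:9]=[CH:8][C:2](=[CH2:7])Cl` and `[CH2:9]=[CH:8][C:2](=[CH2:7])F`. C2 is one of the six ring atoms, bonded to both C7 and C8, so the varied group stands directly on a reacting atom. As drawn, the members fall into two groups. The methyl member joins C2 through a carbon atom, while the bromo, chloro and fluoro members join it through a halogen atom.

How high, then, is the climb to the transition state? The level is ωB97M-V/def2-TZVP//B3LYP-D3(BJ)/def2-SVP in the gas phase and the energies are given in electronic energy, unless something else is named; a barrier is counted from the separated molecules. In rising order of the barrier in electronic energy above the separated molecules at ωB97M-V/def2-TZVP//B3LYP-D3(BJ)/def2-SVP in the gas phase: the methyl member, 11.8 kcal/mol; the bromo member, 13.1 kcal/mol, and the chloro member, 13.3 kcal/mol, about the same; the fluoro member, 14.6 kcal/mol. The calculation counts a range of 2.8 kcal/mol between the lowest and the highest value of the barrier in electronic energy above the separated molecules at ωB97M-V/def2-TZVP//B3LYP-D3(BJ)/def2-SVP in the gas phase in the series. Beside it stands a range of 3.6 kcal/mol between the lowest and the highest value of the barrier in electronic energy above the separated molecules at B3LYP-D3(BJ)/def2-SVP in the gas phase in the series.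

Does the reaction energy change from member to member as well? The calculation gives a reaction energy of -45.8 kcal/mol in electronic energy between the separate, relaxed molecules of the two sides at ωB97M-V/def2-TZVP//B3LYP-D3(BJ)/def2-SVP in the gas phase for the methyl member. Next comes a reaction energy of -46.0 kcal/mol in electronic energy between the separate, relaxed molecules of the two sides at ωB97M-V/def2-TZVP//B3LYP-D3(BJ)/def2-SVP in the gas phase for the bromo member. Then stands a reaction energy of -45.8 kcal/mol in electronic energy between the separate, relaxed molecules of the two sides at ωB97M-V/def2-TZVP//B3LYP-D3(BJ)/def2-SVP in the gas phase for the chloro member. To these belongs a reaction energy of -44.9 kcal/mol in electronic energy between the separate, relaxed molecules of the two sides at ωB97M-V/def2-TZVP//B3LYP-D3(BJ)/def2-SVP in the gas phase for the fluoro member.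

How far have the two new bonds come at the saddle point? Bond orders are Wiberg bond orders in the IAO basis, at B3LYP-D3(BJ)/def2-SVP. On average the two forming bonds stand at 33% of their change in bond order at the transition state of the methyl member, and on average the two forming bonds stand at 34% of their change in bond order at the transition state of the bromo member. For the two remaining halogen members, on average the two forming bonds stand at 34% of their change in bond order at the transition state of the chloro member, and on average the two forming bonds stand at 34% of their change in bond order at the transition state of the fluoro member. The transition state is early in all four members.

Does either new bond stand in front of its partner in any member? C9-C5 and C7-C3 are about equally far along at the transition state of the methyl member, and at the transition state of the bromo member, C7-C3 and C9-C5 are about equally far along. In the other two, C7-C3 and C9-C5 are about equally far along at the transition state of the chloro member, and C7-C3 and C9-C5 are about equally far along at the transition state of the fluoro member.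

How evenly do the bonds change, put as a single measure? The optimised structures yield a synchronicity of 1.00 at the transition state of the methyl member and a synchronicity of 0.99 at the transition state of the bromo member. The remaining pair has a synchronicity of 0.98 at the transition state of the chloro member and a synchronicity of 1.00 at the transition state of the fluoro member.

One distance is left to ask about, the forming bond between C7 and C3, which joins the carbon next to the varied group to the dione. The calculation has C7-C3 at 2.25 Å at the transition state of the methyl member and C7-C3 at 2.25 Å at the transition state of the bromo member. In the remaining pair the optimised structures hold C7-C3 at 2.25 Å at the transition state of the chloro member and C7-C3 at 2.25 Å at the transition state of the fluoro member.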